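Start at the reactant end of the path, before any bond has started to change. The whole step as drawn: `Fc1ccccc1[C:5]1=[CH:9][C@@H:10]2[CH:3]=[CH:8][C@H:11]1[CH2:6][CH2:2]2>>Fc1ccccc1-[c:5]1[cH:9][cH:10][cH:3][cH:8][cH:11]1.[CH2:6]=[CH2:2]`. As drawn, from left to right, this step is a retro-Diels-Alder loss of an alkene from a bicyclooctadiene to an arene.

Note to self: read the cage atom by atom, the reactant being `Fc1ccccc1[C:5]1=[CH:9][C@@H:10]2[CH:3]=[CH:8][C@H:11]1[CH2:6][CH2:2]2`. C10 and C11 are the two bridgeheads, each with one hydrogen. Three bridges of two carbons run between them: C9 and C5, C3 and C8, C2 and C6. So the skeleton is three six-membered rings sharing both bridgeheads. Two of the bridges are drawn as alkenes, with double bonds C9-C5 and C8-C3. The third is saturated: C2 and C6 are methylene carbons joined by a single bond, and each is tied to one bridgehead, C2 to C10 and C6 to C11.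

Now the substituents. There is one on the whole cage, and it stands on C5: a phenyl ring with a fluorine on the carbon ortho to the point of attachment. C9, C3 and C8 each carry a hydrogen. C5 is bonded directly to the bridgehead C11, so the aryl group sits on a reacting atom and next to another one. The two bridgeheads differ as drawn: C11 has C5 and C8 as its alkene neighbours, while C10 has C9 and C3, both bearing hydrogen.

What has to change: two bonds break, C10-C2 and C11-C6, and those are the two links from the saturated bridge to the bridgeheads. No bond between new partners is made anywhere in this step. C6-C2 rises to a double bond, and the bridge leaves as ethene, `C=C`. The six carbons C5, C9, C10, C3, C8 and C11 stay in their ring and end as the benzene ring of `Fc1ccccc1-[c:5]1[cH:9][cH:10][cH:3][cH:8][cH:11]1`, with the fluorophenyl group still on C5. Inside that ring, C10-C9, C10-C3, C5-C11 and C11-C8 gain double-bond character, and C9-C5 and C8-C3 give up part of theirs. The link between the fluorophenyl ring and C5 is a spectator, and so is the fluorine.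

Counted from the minimum at the reactant end of the path, the energies are electronic, at B3LYP-D3(BJ)/def2-SVP in the gas phase; how far a bond has come is measured by the share made of its change in Wiberg bond order from end to end of the path. The step has a barrier of 29.3 kcal/mol and a reaction energy of -5.8 kcal/mol. The saddle point in numbers: C10-C2 2.11 Å (bond order 0.47) and C11-C6 2.08 Å (bond order 0.49). The 43 steps of its class, computed alike, have a median of 50% for how far the two breaking bonds have come at the saddle point, and eight of ten lie between 49% and 50%; here it is 50% on the mean: this step lies at the upper edge of that span, within a point of its end. Of these steps the half with a reaction energy of -10.3 kcal/mol or under has its saddle points at a median of 49%, the other half at 50%: within a point of each other: in this class the two halves do not part; this step is of the less downhill half. Its class beside two others computed alike, in the order of their median reaction energies; each gives that median and the median of how far the bonds have come at the saddle points: 166 steps of the kind an intramolecular Diels-Alder reaction: -36.3 kcal/mol, 35%; this step's own class, 43 steps: -10.3 kcal/mol, 50%; 54 steps of the kind an ester pyrolysis (syn elimination of an acid from a carboxylic or carbonic ester): +9.6 kcal/mol, 53%. In this step's class the bonds have come within one point of the class's median in eight of ten or more of the steps: so much to allow for on a next step of the class.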